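Which bonds change in the step `O=[S@:5]1[CH2:6][CH:4]=[CH:7][C@@H:9](c2ccc(Br)cc2)[O:8]1>>O=[S:5]=[O:8].Brc1ccc(/[CH:9]=[CH:7]/[CH:4]=[CH2:6])cc1`, and between which atoms? C9 carries a bromophenyl group with its bromine para to the point of attachment, one hydrogen and the ring oxygen O8; C6 is a methylene group bonded to S5, and S5 also carries a second oxygen, doubly bonded. As drawn, from left to right, this step is a retro-hetero-Diels-Alder loss of sulfur dioxide from a sultine to a diene. The sultine on the left is a single six-membered ring of S5, O8, C9, C7, C4 and C6, with C4 and C7 each bearing one hydrogen, joined by the one carbon-carbon double bond of the ring, and with stereocentres drawn at S5 and C9. On the right stand two separate molecules: sulfur dioxide, made up of S5, O8 and the second oxygen, and an open-chain conjugated diene with the bromophenyl group on C9 and a methylene terminus at C6. Two bonds break, C6-S5 and C9-O8, and no atoms that were apart become bonded. C6-C4 rises to a double bond, C7-C9 rises to a double bond, and C4-C7 drops to a single bond. O8-S5 rises to a double bond beside the sulfur-oxygen double bond drawn on the left. The C7-C9 double bond of the diene is drawn trans. The energies are electronic, in the gas phase; a reaction energy is the difference between the separate, relaxed molecules of the two sides; both levels are run on one set of geometries, from B3LYP-D3(BJ)/def2-SVP. This step's reaction energy reads 10.2 kcal/mol at B3LYP-D3(BJ)/def2-SVP and 5.5 kcal/mol at ωB97M-V/def2-TZVP, a shift of -4.7 kcal/mol. In this class, with 326 steps counted, the shift has a median of -5.8 kcal/mol, eight of ten from -6.9 kcal/mol to -4.1 kcal/mol; this step, one of those counted, lies inside that span. With a further step of this class in hand, take 5.8 kcal/mol off its reaction energy at B3LYP-D3(BJ)/def2-SVP to estimate the one at ωB97M-V/def2-TZVP, allowing 1.7 kcal/mol, that span's farthest reach from its median; it is the shift's spread that the margin measures: how near either level comes to the true value is another matter. This step by the rule: 10.2 kcal/mol less 5.8 kcal/mol comes to 4.4 kcal/mol; at ωB97M-V/def2-TZVP the calculation gives 5.5 kcal/mol, 1.1 kcal/mol away, inside the margin.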